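`C=C(C)[CH:4](C)[NH2:8].N=[C:5]=[NH:3]`

On C4 of the amine sit a methyl group, an isopropenyl group, the hydrogen H4 and the nitrogen N8, which carries H8 and a second hydrogen. C5 of the carbodiimide stands between N3 and a second nitrogen, with a double bond to each, and each of these nitrogens carries one hydrogen. The step as drawn is `C=C(C)[CH:4](C)[NH2:8].N=[C:5]=[NH:3]>>[H]/[N:8]=[C:4](\C)C(=C)C.[H]/N=[CH:5]\[NH2:3]`. This step is classed by the bonds that change in it: a carbon-hydrogen bond forms, a hydrogen-nitrogen bond forms, a carbon-hydrogen bond breaks, a hydrogen-nitrogen bond breaks, a carbon-nitrogen single bond becomes a double bond and a carbon-nitrogen double bond becomes a single bond; the other members are steps that start from two molecules, taken from a public data set and computed anew, that share this pattern. For the class it counts which bonds change and which of them share an atom, nothing else in the molecules; no member has more than 9 non-hydrogen atoms.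

Which hydrogens leave, and from where? Both come from the amine, from two bonded atoms: C4-H4 breaks and N8-H8 breaks.

Where do they land? Both land on the carbodiimide, on the two atoms of one of its double bonds: C5-H4 forms and N3-H8 forms.

What becomes of the bonds between the heavy atoms? C4-N8 rises to a double bond, and N3-C5 drops to a single bond.

What do the reacting atoms make up at the saddle point? They form a ring of six atoms.

What is new in the products? One is an imine whose C4 bears no hydrogen and whose N8 bears one. The other is formamidine, with an amino group at N3.

Counted from the separated molecules: electronic energies, gas phase, geometries from B3LYP-D3(BJ)/def2-SVP throughout. At M06-2X/def2-TZVP this step's barrier is 42.1 kcal/mol, at ωB97M-V/def2-TZVP 42.0 kcal/mol: a move by -0.1 kcal/mol. The class's own record, 33 steps computed alike: a median move of +0.9 kcal/mol, eight of ten from -0.1 kcal/mol to +1.4 kcal/mol: this step lies at the lower edge of that span. Here the allowance outweighs the class's median move, +0.9 kcal/mol; what carries over to a next step computed alike is the barrier at M06-2X/def2-TZVP plus the class's median, with an allowance of 1.0 kcal/mol, as an estimate of the barrier at ωB97M-V/def2-TZVP: of the steps counted, eight of ten or more bear that out. Left as it stands, this step's 42.1 kcal/mol at M06-2X/def2-TZVP lies 0.1 kcal/mol from its barrier at ωB97M-V/def2-TZVP; the sum with the median, 43.0 kcal/mol, is 1.0 kcal/mol off, within the allowance; on this step the median added makes the miss larger, not smaller. This step is itself among the 33 steps counted.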